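`C[Si-:4](C)[S@H+:5]CCC(F)(F)F`

Silicon Si4 carries two methyl groups, and its third neighbour is sulfur S5. S5 carries H5 and a chain of two methylene groups that ends in a trifluoromethyl group. Drawn with its labels, the step is `C[Si-:4](C)[S@H+:5]CCC(F)(F)F>>C[SiH:4](C)[S:5]CCC(F)(F)F`. As drawn, from left to right, this step is a shift of a hydrogen from sulfur to silicon in the Lewis adduct of a silylene with a single thiol molecule, the second half of the insertion into the S-H bond, computed in the gas phase. On the left, Si4 has a formal negative charge, while S5 has a formal positive charge and three neighbours: Si4, H5 and a methylene carbon. These opposite charges stand on adjacent atoms, and the molecule as a whole carries none. H5 is the one hydrogen on either reacting atom, and silicon has none on the left. The S5-H5 bond breaks and the Si4-H5 bond forms. The two partners of H5 are directly bonded to each other. The product has one new bond, Si4-H5: Si4 now bears four substituents and no charge, and S5 bears two, Si4 and the chain, also with no charge. In this class one molecule passes through the saddle point; its barriers here are measured from the reactant at its lowest located minimum, at B3LYP-D3(BJ)/def2-SVP, on that level's own geometries and harmonic frequencies, the gas ideal at 1 atm, 298.15 K. Three terms lead from the electronic barrier to the free energy of activation: zero-point energy, thermal enthalpy, and minus the temperature times the entropy, each as a change. -2.8 kcal/mol: that is the correction of this step, whose barrier is 10.6 kcal/mol in electronic energy and 7.8 kcal/mol in free energy. A lone molecule gives up neither its translation nor much of its rotation on the way up, so the entropy term stays small: -0.6 kcal/mol. Over 141 counted steps of the class: a median correction of -2.2 kcal/mol, -2.8 kcal/mol to -1.7 kcal/mol for four in five; this step's correction lies at the lower end of that range. A margin of 0.6 kcal/mol around the electronic barrier less 2.2 kcal/mol took in at least four in five of these steps: keep it for a further step. 10.6 kcal/mol less 2.2 kcal/mol leaves 8.4 kcal/mol; computed: 7.8 kcal/mol; the gap, 0.6 kcal/mol, lies inside the margin.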